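The forecaster thought at once of two neighbours changing places. Let us draw what it had in front of it: `C[CH:3]([NH2:1])[CH:8](N)[O:7]N>>C[CH:3]([O:7]N)[CH:8](N)[NH2:1]`. In the reactant `C[CH:3]([NH2:1])[CH:8](N)[O:7]N` the amino nitrogen N1 sits on C3, the carbon that carries the methyl group, and the aminooxy oxygen O7 sits on C8, which carries a further amino group. In the product `C[CH:3]([O:7]N)[CH:8](N)[NH2:1]` the two have swapped carbons. C8-N1 forms and C3-O7 forms, while C8-O7 breaks and C3-N1 breaks, and the reacting atoms make up a ring of four atoms at the transition state.

The forecaster reasoned that both migrating groups would have to bridge the bond between C3 and C8 in one motion. It reasoned that each group would travel with its electron pair, so that no net separation of charge should build up. The forecaster argued that both carbons would give up much of their ordinary bonding while nitrogen and oxygen would each hold two partial bonds. It thought that such an exchange should be costly, since each lone pair would approach a carbon still tied to the other departing group. The forecaster judged that the substituents should change this price only slightly. It expected the bridging amine to migrate readily, and it expected the second amino group on C8 to help as the oxygen leaves. The forecaster assumed that the energy change of the step would be small, so that the saddle point should lie in the middle of the path. It pictured a bridged and roughly symmetric arrangement. The forecaster reasoned that the new bond to nitrogen would be the longer of the two forming bonds, since it thought the amine would be the less advanced in binding.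

Now we go to the optimised saddle point, and we start at the nitrogen. The geometry shows C8-N1 measuring 1.67 Å at the transition state, and beside it C3-N1 measuring 1.68 Å. On the forming bond to nitrogen: the forecast of 2.10 Å for C8-N1 came out 0.43 Å too long. For reference, the minima have C3-N1 measuring 1.46 Å at the reactant end of the path and C8-N1 measuring 1.46 Å at the product end of the path.

We move across the ring to the oxygen. The saddle point has C3-O7 measuring 2.29 Å at the transition state, and C8-O7 at the transition state, 2.53 Å, is longer than C3-O7, 2.29 Å. The blind forecast of 2.00 Å for C3-O7 at the transition state came out 0.29 Å too short.

How far has each bond come? A word on definitions before we read them: the charges are IAO charges and the bond orders are of Wiberg's kind, in the IAO basis, at B3LYP-D3(BJ)/def2-SVP. Around the nitrogen, C8-N1 stands at 64% of its change in bond order at the transition state, and C3-N1 stands at 35% of its change in bond order. Around the oxygen, C8-O7 stands at 96% of its change in bond order, and C3-O7 stands at 14% of its change in bond order. The oxygen itself goes from O7 with a charge of -0.36 e at the reactant end of the path to O7 with a charge of -0.71 e at the transition state. So the forecaster's guess that no net separation of charge would build up does not hold. As for the sequence, along the path C8-N1 lags behind C8-O7, and along the path C8-N1 changes before C3-O7. Still, along the path the bonds change in one stage. Looking at the whole ring, on average the four forming and breaking bonds stand at 52% of their change in bond order at the transition state. That brings us to where the saddle point lies on the path: the blind forecast that the transition state would be central holds: the saddle point is central.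

What moves at the top? The vibrational analysis yields a single imaginary frequency of 655i cm-1. Within that mode, C3-O7 makes up 36% of the stretching of the four forming and breaking bonds in the imaginary mode, and C3-N1 makes up 36% of the stretching of the four forming and breaking bonds in the imaginary mode.

The remaining question is how high this point stands. Here is our convention for the energies: the level is ωB97M-V/def2-TZVP//B3LYP-D3(BJ)/def2-SVP in the gas phase and the energies are given in electronic energy, unless something else is named; a barrier is counted from the minimum at the reactant end of the path. Between the two minima we find a reaction energy in electronic energy between the minima at the two ends of the path at ωB97M-V/def2-TZVP//B3LYP-D3(BJ)/def2-SVP in the gas phase that comes to 2.4 kcal/mol. For the climb we write two other functionals on the board, starting with a 75.5 kcal/mol barrier in electronic energy above the minimum at the reactant end of the path at B3LYP-D3(BJ)/def2-SVP in the gas phase. Next to it goes a 77.4 kcal/mol barrier in electronic energy above the minimum at the reactant end of the path at M06-2X/def2-TZVP//B3LYP-D3(BJ)/def2-SVP in the gas phase. Our reference value is a 76.7 kcal/mol barrier in electronic energy above the minimum at the reactant end of the path at ωB97M-V/def2-TZVP//B3LYP-D3(BJ)/def2-SVP in the gas phase. The blind forecast of 55.0 kcal/mol for the barrier in electronic energy above the minimum at the reactant end of the path at ωB97M-V/def2-TZVP//B3LYP-D3(BJ)/def2-SVP in the gas phase came out 21.7 kcal/mol too low.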